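What could the forecaster see, and what was hidden from it? It saw the two drawn structures, `N/[C:6]([C:5](=[O:8])[NH2:2])=[CH:3]/O` and `N[C:6](=[C:5]=[O:8])[C@@H:3](O)[NH2:2]`, the list of bonds that change, and the method to be used. It saw no energy and no geometry of the path.

The structures themselves say this much. N2 is the nitrogen of the amide group and is bonded to the carbonyl carbon C5. C5 is bonded to C6, and C6 carries an amino group and is bonded to C3, the carbon that bears the hydroxyl group. In the product N2 sits on C3. N2-C3 forms and C5-N2 breaks. C6-C3 drops to a single bond and C5-C6 rises to a double bond. The reacting atoms N2, C5, C6 and C3 make up a ring of four atoms at the transition state.

How did the forecast go from there? The forecaster reasoned that the migrating nitrogen would have to bridge two carbons separated by one atom. It reasoned that this should force acute angles and poor overlap of the nitrogen lone pair with C3. The forecaster thought that the amide would be a stabilised starting point, and that the cumulated product would lie above it in energy. The forecaster judged that the hydroxyl and amino groups could soften the positive character at C3 without curing the awkward bridge. From all this it expected a high barrier. The forecaster argued that the transition state should look like the product, since the product was expected to lie above the reactant. It therefore expected C5-N2 to be stretched a long way and N2-C3 to be fairly well made at the saddle point.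

What has to be known to test this? The geometry comes before any energy. The calculation starts from C5-N2 measuring 1.35 Å at the reactant end of the path and ends with N2-C3 measuring 1.44 Å at the product end of the path. At the saddle point the calculation gives N2-C3 at 2.00 Å and C5-N2 at 1.53 Å at the transition state. Is the change split into separate phases? In the calculation, along the path the bonds change in one stage.

Lengths alone do not tell how much bonding there is, and a second measure is needed. For that measure, the charges are IAO charges and the bond orders are of Wiberg's kind, in the IAO basis, at B3LYP-D3(BJ)/def2-SVP. The calculation finds N2-C3 with a bond order of 0.45 at the transition state and C5-N2 with a bond order of 0.84. The carbon frame shows C6-C3 with a bond order of 1.16 and C5-C6 with a bond order of 1.31, and the carbonyl group shows C5-O8 with a bond order of 1.66. Counted as progress, on average the two forming and breaking bonds stand at 38% of their change in bond order. What of the positive character at C3? The calculation has C3 with a charge of -0.03 e at the reactant end of the path and then C3 with a charge of 0.22 e at the transition state.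

Now the energies, and a convention is needed before any of them: energies are given in electronic energy at ωB97M-V/def2-TZVP//B3LYP-D3(BJ)/def2-SVP in the gas phase, unless something else is named, and a barrier is counted from the minimum at the reactant end of the path. How high is the climb? The calculation gives a 59.6 kcal/mol barrier in electronic energy above the minimum at the reactant end of the path at ωB97M-V/def2-TZVP//B3LYP-D3(BJ)/def2-SVP in the gas phase. Does the answer hang on the functional? According to the calculation, on this one geometry the barrier in electronic energy above the minimum at the reactant end of the path in the gas phase comes to 60.4 kcal/mol at B3LYP-D3(BJ)/def2-SVP, 61.6 kcal/mol at M06-2X/def2-TZVP and 59.6 kcal/mol at ωB97M-V/def2-TZVP. Where does the product end lie? The calculation gives a reaction energy of 27.9 kcal/mol in electronic energy between the minima at the two ends of the path at ωB97M-V/def2-TZVP//B3LYP-D3(BJ)/def2-SVP in the gas phase.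

That leaves the four guesses, one at a time. On the height of the climb: the blind forecast of 58.0 kcal/mol for the barrier in electronic energy above the minimum at the reactant end of the path at ωB97M-V/def2-TZVP//B3LYP-D3(BJ)/def2-SVP in the gas phase came out 1.6 kcal/mol too low, which counts as a hit. On the bond that is made: the blind forecast of 1.90 Å for N2-C3 at the transition state came out 0.10 Å too short, which counts as a hit. On the bond that is given up: the forecast of 1.98 Å for C5-N2 came out 0.45 Å too long. On the place of the saddle point along the path: the blind forecast that the transition state would be late does not hold: the saddle point is early.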